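`O=c1o[cH:4][c:3]([NH2:8])[nH:9]1`

The bonds change in a ring of three atoms at the saddle point: the amino nitrogen N8 and the two ring carbons C3 and C4. Look at the starting material, `O=c1o[cH:4][c:3]([NH2:8])[nH:9]1`. It is a five-membered ring with a carbonyl group flanked by a ring oxygen and the ring nitrogen N9, which carries a hydrogen. The amino group N8 hangs on C3, and C3 sits between N9 and C4. C4 carries a hydrogen and is bonded to the ring oxygen.

In the product, `O=C1O[C@@H:4]([NH2:8])[C-:3]=[NH+:9]1`, the amino group stands on the neighbouring carbon. N8-C4 forms and N8-C3 breaks, so the nitrogen hops from one carbon to the next, bridging the two on the way. As drawn, C3-C4 drops to a single bond and C3-N9 rises to a double bond. C3 is left with a formal negative charge and only two neighbours, N9 takes a formal positive charge, and C4 becomes a stereocentre with four different partners.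

For someone who plans reactions, two things are open. How high is the climb for this amino shift? And how much does the answer move when the same structures are priced with another functional and another basis set?

A word on bookkeeping comes next: energies are given in electronic energy at B3LYP-D3(BJ)/def2-SVP in the gas phase, unless something else is named, and a barrier is counted from the minimum at the reactant end of the path. For the hop of N8 the calculation gives a barrier of 67.8 kcal/mol in electronic energy above the minimum at the reactant end of the path at B3LYP-D3(BJ)/def2-SVP in the gas phase. The end point of the step is reached with a reaction energy of 35.0 kcal/mol in electronic energy between the minima at the two ends of the path at B3LYP-D3(BJ)/def2-SVP in the gas phase.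

Two other functionals were applied to the same structures. Taking the Minnesota functional, the calculation gives a barrier of 66.3 kcal/mol in electronic energy above the minimum at the reactant end of the path at M06-2X/def2-TZVP//B3LYP-D3(BJ)/def2-SVP in the gas phase. Set against the starting value, going from B3LYP-D3(BJ)/def2-SVP to M06-2X/def2-TZVP//B3LYP-D3(BJ)/def2-SVP, in electronic energy in the gas phase, lowers the barrier, counted from the minimum at the reactant end of the path, by 1.5 kcal/mol. The same treatment yields a reaction energy of 33.4 kcal/mol in electronic energy between the minima at the two ends of the path at M06-2X/def2-TZVP//B3LYP-D3(BJ)/def2-SVP in the gas phase.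

The remaining functional is range-separated, and with it the calculation gives a barrier of 65.1 kcal/mol in electronic energy above the minimum at the reactant end of the path at ωB97M-V/def2-TZVP//B3LYP-D3(BJ)/def2-SVP in the gas phase. For the product side it returns a reaction energy of 30.6 kcal/mol in electronic energy between the minima at the two ends of the path at ωB97M-V/def2-TZVP//B3LYP-D3(BJ)/def2-SVP in the gas phase. As for the movement of the barrier, going from B3LYP-D3(BJ)/def2-SVP to ωB97M-V/def2-TZVP//B3LYP-D3(BJ)/def2-SVP, in electronic energy in the gas phase, lowers the barrier, counted from the minimum at the reactant end of the path, by 2.7 kcal/mol.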